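In `CC(C)(C)[C:7]([N:2](C)[CH2:6][CH:9]=[CH2:1])=[CH2:3]` the nitrogen N2 carries three carbon groups: a methyl group, the allyl chain that runs from C6 through C9 to the terminal methylene C1, and the vinylic carbon C7. C7 in turn bears a tert-butyl group and the terminal methylene C3. Counted from C3 through C7, N2, C6 and C9 to C1, the reacting atoms make a chain of six whose two ends are both methylene carbons of double bonds. In the product `CC(C)(C)/[C:7](=[N:2]/C)[CH2:3][CH2:1][CH:9]=[CH2:6]` these ends are joined. C3-C1 forms and N2-C6 breaks. C7-N2 rises to a double bond, C3-C7 drops to a single bond, C6-C9 rises to a double bond, and C9-C1 drops to a single bond. At the saddle point the six atoms close to a ring in the chair shape.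

The forecaster reasoned that the lone pair on nitrogen should make the bond from nitrogen to the allyl carbon easier to break than a carbon-carbon bond. The barrier should therefore lie below that of the all-carbon analogue. It reasoned further that the tert-butyl group presses on the nitrogen substituents of the enamine and that this pressure would ease on the way to the imine. Against this, the forecaster thought that twisting the enamine out of conjugation would cost something. For the reaction energy the forecaster argued that the product should be the more stable side. The forecaster pictured a strong carbon-nitrogen double bond and a new carbon-carbon single bond stronger than the bond given up.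

A convention is needed at this point: energies are given in electronic energy at ωB97M-V/def2-TZVP//B3LYP-D3(BJ)/def2-SVP in the gas phase, unless something else is named, and a barrier is counted from the reactant at its lowest located minimum. For the climb to the chair saddle point the calculation gives a barrier of 36.5 kcal/mol in electronic energy above the reactant at its lowest located minimum at ωB97M-V/def2-TZVP//B3LYP-D3(BJ)/def2-SVP in the gas phase. The blind forecast of 27.0 kcal/mol for the barrier in electronic energy above the reactant at its lowest located minimum at ωB97M-V/def2-TZVP//B3LYP-D3(BJ)/def2-SVP in the gas phase was 9.5 kcal/mol too low. Across the whole step the calculation finds a -12.9 kcal/mol reaction energy in electronic energy between the separate, relaxed molecules of the two sides at ωB97M-V/def2-TZVP//B3LYP-D3(BJ)/def2-SVP in the gas phase. On that quantity, the blind forecast of -15.0 kcal/mol for the reaction energy in electronic energy between the separate, relaxed molecules of the two sides at ωB97M-V/def2-TZVP//B3LYP-D3(BJ)/def2-SVP in the gas phase was 2.1 kcal/mol too low.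

The same saddle point can be quoted in other kinds of energy. Zero-point energy is the vibrational energy that a molecule keeps even in its lowest vibrational state. Going from electronic energy to electronic energy with zero-point energy at B3LYP-D3(BJ)/def2-SVP in the gas phase lowers the barrier, counted from the reactant at its lowest located minimum, by 1.5 kcal/mol. Next, going from electronic energy to enthalpy at B3LYP-D3(BJ)/def2-SVP in the gas phase lowers the barrier, counted from the reactant at its lowest located minimum, by 1.9 kcal/mol. For the free energy, going from electronic energy to free energy (harmonic, 1 atm) at B3LYP-D3(BJ)/def2-SVP in the gas phase moves the barrier, counted from the reactant at its lowest located minimum, by 0.4 kcal/mol, which counts as about the same.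

The level of theory can also be changed on the same geometries: with the saddle point and the minima on both sides kept as optimised at B3LYP-D3(BJ)/def2-SVP, the barrier in electronic energy above the reactant at its lowest located minimum in the gas phase comes to 32.0 kcal/mol at B3LYP-D3(BJ)/def2-SVP, 32.5 kcal/mol at B3LYP/6-31G(d), 30.9 kcal/mol at B3LYP-D3(BJ)/def2-TZVP, 35.2 kcal/mol at M06-2X/6-311+G(d,p) and 36.5 kcal/mol at ωB97M-V/def2-TZVP. Against the level of the geometry, going from B3LYP-D3(BJ)/def2-SVP to M06-2X/6-311+G(d,p)//B3LYP-D3(BJ)/def2-SVP, in electronic energy in the gas phase, raises the barrier, counted from the reactant at its lowest located minimum, by 3.2 kcal/mol. With every correction applied, the computed value is a barrier of 35.7 kcal/mol in free energy (low modes after Grimme, 1 M) above the reactant at its lowest located minimum at ωB97M-V/def2-TZVP//B3LYP-D3(BJ)/def2-SVP in the gas phase.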